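Bonds to settle in `C1C[CH2:2][N:6]1[CH:7]=[O:5]>>C1C[CH2:2][O:5][CH:7]=[N:6]1`: O5-C2 has to be made and N6-C2 has to be broken. What changes in this step is this: a carbon-oxygen bond forms, a carbon-nitrogen bond breaks, a carbon-nitrogen single bond becomes a double bond and a carbon-oxygen double bond becomes a single bond; the class of this step holds steps that start from one molecule, taken from two public data sets and computed anew, that share one pattern of such changes with it. For the class it counts which bonds change and which of them share an atom, nothing else in the molecule; no member has more than 10 non-hydrogen atoms.

The reactant is an azetidine, a saturated four-membered ring of N6, C2 and two further methylene carbons, and a formyl group stands on its nitrogen. The ring carbons carry hydrogens alone. N6 has three bonds to carbon, one each to C2, to the other methylene next to it and to C7, and it bears no hydrogen. C7 is the formyl carbon: it bears one hydrogen, a single bond to N6 and a double bond to O5. O5 is a terminal oxygen, bonded to C7 alone. C2 is a methylene carbon with two hydrogens, bonded to N6 on one side and to the ring methylene opposite N6 on the other. In the same step C7-N6 rises to a double bond and O5-C7 drops to a single bond. The product is a six-membered ring holding O5, C7, N6 and the three methylene carbons: O5 now links C2 and C7, C7 bears one hydrogen, and N6 bears C7 and one methylene carbon.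

Counted from the minimum at the reactant end of the path: electronic energies, gas phase, geometries from B3LYP-D3(BJ)/def2-SVP throughout. This step's barrier is 73.1 kcal/mol at B3LYP/def2-SVP and 71.9 kcal/mol at B3LYP-D3(BJ)/def2-SVP: it moves by -1.2 kcal/mol. Eight of ten of the 122 steps of its class computed alike show a move between -0.5 kcal/mol and +1.0 kcal/mol, with a median of +0.3 kcal/mol: this step lies under the lower end of that span. A small median move, +0.3 kcal/mol: the allowance is what to mind; for a next step computed alike expect the barrier at B3LYP-D3(BJ)/def2-SVP within 0.8 kcal/mol of its barrier at B3LYP/def2-SVP plus the class's median: in the class itself that held for eight of ten or more of the steps. Left as it stands, this step's 73.1 kcal/mol at B3LYP/def2-SVP lies 1.2 kcal/mol from its barrier at B3LYP-D3(BJ)/def2-SVP; adding the median gives 73.4 kcal/mol and leaves 1.5 kcal/mol: outside the allowance; for this one step adding the median widens the miss. This step is one of the 122 steps counted.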